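Let us put `C#C[CH:3]([C:7]#[CH:4])[CH2:8][OH:1]` on the board and begin with the forecaster's first thought on seeing it. The forecaster pictured a ring of reacting atoms in which H1 would go from O1 to C4 while the formaldehyde unit would come off C3. The forecaster reasoned that C4 would be a reluctant place for a hydrogen to land, because it should have to bend out of linearity before it could bond to H1. It reasoned further that C8-C3 would be costly to break, though the second ethynyl group on C3 was expected to ease this somewhat. From these two costs it expected a demanding climb. The forecaster judged that the products would be less stable than the alcohol, so that the transition state should lean toward the products. The forecaster concluded that H1 would be mostly handed over to C4 there and that C8-C3 would be considerably stretched.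

Now what we can read off the drawing ourselves. The whole change is `C#C[CH:3]([C:7]#[CH:4])[CH2:8][OH:1]>>C#C[CH:3]=[C:7]=[CH2:4].[O:1]=[CH2:8]`. C4-H1 forms, O1-H1 breaks and C8-C3 breaks. The carbon-oxygen single bond O1-C8 rises to a double bond, C3-C7 rises to a double bond, and the triple bond C7-C4 drops to a double bond. The products are `C#C[CH:3]=[C:7]=[CH2:4]` and `[CH2:8]=[O:1]`. At the transition state the reacting atoms form a ring of six atoms: O1, H1, C4, C7, C3 and C8.

The data set of Grambow, Pattanaik and Green reports no path followed down from this saddle point; it checked that the motion of the imaginary mode fits the bonds that change. The saddle point and the energies at B97-D3/def2-mSVP are the set's: electronic energies in the gas phase, each side as the set optimised it, the molecules of a side together as one complex. Ours, at B3LYP-D3(BJ)/def2-SVP on the set's geometries, are the bond orders (Wiberg, IAO basis), the IAO charges and any energy named at that level.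

We take the hydrogen to begin with. The optimised reactant has an O1-H1 distance of 0.98 Å in the reactant. The saddle point shows an O1-H1 distance of 1.23 Å at the transition state and a C4-H1 distance of 1.40 Å. On this new bond to carbon: the forecast of 1.30 Å for C4-H1 came out 0.10 Å too short, which counts as a hit. For reference, we find a C4-H1 distance of 1.09 Å in the products' complex.

Next the carbon-carbon bond that gives up formaldehyde. Here we see a C8-C3 distance of 1.57 Å in the reactant, and beside it a C8-C3 distance of 2.10 Å at the transition state. The forecast of 2.20 Å for C8-C3 came out 0.10 Å too long, which counts as a hit.

How far has each bond come in bond order? In the one picture we have, C4-H1 has made 41% of its change in bond order, and O1-H1 has made 46% of its change in bond order. For the third bond, C8-C3 has made 53% of its change in bond order. Averaged, the three forming and breaking bonds have made 47% of their change in bond order on average. As to where that places the saddle point: the blind forecast that the transition state would be late does not hold: this is a central transition state. The mode that carries the change has a single imaginary frequency of 1222i cm-1.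

The energies remain. The computed balance between the two sides is a reaction energy that comes to -2.1 kcal/mol. At the set's level, with the products as one complex, the forecaster's guess that they would be less stable than the alcohol does not hold. For the way back we have a reverse barrier of 28.9 kcal/mol above the products' complex. In the forward direction the calculation finds a barrier above the reactant that comes to 26.8 kcal/mol. Against that height, the blind forecast of 42.0 kcal/mol for the barrier came out 15.2 kcal/mol too high.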